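Start with what hangs on the reacting atoms in `CC(=O)[N-:4][N+:3](C)=[CH2:6].CC[C:2]#[CH:5]>>CC[C:2]1=[CH:5][CH2:6][N:3](C)[N:4]1C(C)=O`: N4 carries an acetyl group, N3 a methyl group, C6 two hydrogens, C2 an ethyl group and C5 one hydrogen. The step drawn here, read from left to right, is a 1,3-dipolar cycloaddition of an azomethine imine to an alkyne.

Left side, two molecules. The azomethine imine `[CH2:6]=[N+:3](C)[N-:4]C(C)=O` is neutral overall, with a positive formal charge on N3, a negative formal charge on N4 and a double bond from N3 to C6. The alkyne `[CH:5]#[C:2]CC` is terminal, with its triple bond between C2 and C5. Right side, one molecule: `CC[C:2]1=[CH:5][CH2:6][N:3](C)[N:4]1C(C)=O`, with no formal charges and a five-membered ring that holds two neighbouring nitrogens. Every atom of both reactants ends up in it. The ring runs C2, C5, C6, N3, N4 and back to C2. Note the pairing: C6-C5 forms at the hydrogen-bearing end of the alkyne, and N4-C2 forms at its ethyl-bearing end. C6-N3 drops to a single bond. C5-C2 drops to a double bond, now inside the ring. No bond is gone outright. N4 is now bonded to C2, N3 and the acetyl carbon.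

Electronic energies in the gas phase are used throughout; the geometries come from B3LYP-D3(BJ)/def2-SVP and stay the same at both levels; a reaction energy is the difference between the separate, relaxed molecules of the two sides. This step's reaction energy is -64.7 kcal/mol at B3LYP-D3(BJ)/def2-SVP and -63.2 kcal/mol at ωB97M-V/def2-TZVP: the reaction energy shifts by +1.5 kcal/mol. Over 137 counted steps of this class, the median shift is +1.7 kcal/mol and eight of ten fall between +0.7 kcal/mol and +2.8 kcal/mol; this step, one of those counted, lies inside that span. On a further step of the class, the class's rule gives its reaction energy at ωB97M-V/def2-TZVP as the one at B3LYP-D3(BJ)/def2-SVP plus 1.7 kcal/mol, usually to within 1.1 kcal/mol, that span's farthest reach from its median; such a margin covers the move from one level to the other and says nothing of the error left at the second. This step by the rule: -64.7 kcal/mol plus 1.7 kcal/mol comes to -63.0 kcal/mol; at ωB97M-V/def2-TZVP the calculation gives -63.2 kcal/mol; the difference, 0.2 kcal/mol, is inside the margin.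

How often such an estimate holds was counted on some computed cases of the class; for further cases it may hold less often.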